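`n1cc[cH:10][c:5](-[c:4]2[cH:8]cc(c[c:6]2[O:9]C)C(=O)N2[C@H]3C[C@@](CC(C)(C)C3)(C)C2)[c:2]1[Cl:1]`

The molecule holds a benzene ring and a pyridine ring joined by the single bond C4-C5, together with a bridged bicyclic amine whose nitrogen is acylated by a carbonyl group on the benzene ring: `n1cc[cH:10][c:5](-[c:4]2[cH:8]cc(c[c:6]2[O:9]C)C(=O)N2[C@H]3C[C@@](CC(C)(C)C3)(C)C2)[c:2]1[Cl:1]`. That carbonyl group sits on the benzene carbon para to C4, away from the moving part. The bicyclic amine carries a methyl group on a bridgehead carbon and a pair of methyl groups on a carbon of one bridge.

The step is a rotation about the bond between two aromatic rings, through the flat form. Here the pyridine ring turns about C4-C5 against the benzene ring, and start and end are drawn alike. OrbMol v2 (a neural network potential) gave the coordinates and energies. The groups around the axis are read directly from the drawing. Of the four atoms beside the axis, C2 bears a chlorine, C10 bears a hydrogen, C6 bears a methoxy group and C8 bears a hydrogen. C2 also stands beside the pyridine nitrogen, and O9 links the methyl of the methoxy group to C6. Going through the plane brings C6 past C10 and C8 past C2.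

The drawing leaves questions open. How far do the rings turn from one another at each point? Which contacts tighten on the two edges of the passage? Do the axis and the angle at C5 give way at the top? What does the passage cost, and do start and end lie level?

At the outset the twist of one ring against the other is about 65°, at the top 0°, at the finish about 60°. The dihedral angle C6-C4-C5-C2 is 180° at the top. The contacts appear on both edges of the ring pair. Where C6 passes C10, O9···H10 closes to 1.90 Å at the top. Where C8 passes C2, the nearest approach is H8···Cl1 at 2.20 Å. The axis and its flanking angle complete the geometry. C4-C5 comes to 1.51 Å at the top, against 1.48 Å at the outset and 1.48 Å at the finish. The angle C4-C5-C2 goes from 123° through 128° at the top to 124°.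

The potential approximates ωB97M-V with def2-TZVPD. The energies come from this same path. Values are gas-phase electronic energy, counted from the starting minimum, except where stated. The passage from the outset to the top costs a barrier of 13.4 kcal/mol in electronic energy. The barrier rests on one starting conformer. With thermal terms included, the same step costs a free energy barrier of 14.5 kcal/mol at 298 K (low modes after Grimme). The end minus the start comes to 0.5 kcal/mol in electronic energy, and the two count as level. In free energy at 298 K, the end minus the start is 0.5 kcal/mol. A second flat form, C6 beside C2, was left out.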